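`O=[S@@:7]1[CH2:6][CH:2]=[CH:4][C@@H:8](c2cccc(F)c2)[O:3]1`

Read as drawn, the groups at the reacting atoms are a meta-fluorophenyl ring and one hydrogen on C8, two hydrogens on C6, and an exocyclic oxygen on S7, in the reaction `O=[S@@:7]1[CH2:6][CH:2]=[CH:4][C@@H:8](c2cccc(F)c2)[O:3]1>>O=[S:7]=[O:3].Fc1cccc(/[CH:8]=[CH:4]\[CH:2]=[CH2:6])c1`. The step drawn here, read from left to right, is a retro-hetero-Diels-Alder loss of sulfur dioxide from a sultine to a diene. The left side holds one molecule, `O=[S@@:7]1[CH2:6][CH:2]=[CH:4][C@@H:8](c2cccc(F)c2)[O:3]1`, a six-membered ring whose members run S7, O3, C8, C4, C2, C6 and back to S7. S7 is bonded to the ring oxygen O3, to the methylene carbon C6 and to its exocyclic oxygen, and it is drawn as a stereocentre, as is C8. C2 and C4 are the two alkene carbons of the ring, each with one hydrogen. The right side holds two molecules. One is sulfur dioxide, `O=[S:7]=[O:3]`, made up of S7, O3 and the exocyclic oxygen. The other is the diene `Fc1cccc(/[CH:8]=[CH:4]\[CH:2]=[CH2:6])c1`, an open chain running C8, C4, C2, C6, with the aryl ring on C8 and a terminal methylene at C6; the aryl ring and C2 are drawn cis across C4-C8. Two bonds break, C6-S7 and C8-O3, and no pair of atoms is newly joined. In the diene, C6-C2 and C4-C8 each rise to a double bond, and C2-C4 drops to a single bond. In sulfur dioxide, O3-S7 rises to a double bond. The geometries come from B3LYP-D3(BJ)/def2-SVP and stay the same at both levels; each reaction energy is taken between the separate, relaxed molecules of the two sides; electronic energies in the gas phase are used throughout. This step's reaction energy is 12.4 kcal/mol at B3LYP-D3(BJ)/def2-SVP and 2.1 kcal/mol at B3LYP-D3(BJ)/def2-TZVP: the reaction energy shifts by -10.3 kcal/mol. Within the class, over 326 counted steps, the median shift is -10.8 kcal/mol, with eight of ten between -11.6 kcal/mol and -10.1 kcal/mol; among those counted, this step lies inside that span. As to a further step of the class, the reaction energy at B3LYP-D3(BJ)/def2-TZVP is estimated as the one at B3LYP-D3(BJ)/def2-SVP less 10.8 kcal/mol, with a margin of 0.8 kcal/mol, that span's farthest reach from its median; what the margin covers is the shift's spread among the counted steps, not the error of either level. On this step: 12.4 kcal/mol less 10.8 kcal/mol gives 1.6 kcal/mol, where B3LYP-D3(BJ)/def2-TZVP gives 2.1 kcal/mol, a gap of 0.5 kcal/mol, inside the margin.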